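Which bonds have to be made and broken in `COC(=O)[C:3](/[CH:7]=[N:2]/c1c(F)c(F)c(F)c(F)c1F)=[N+:1]=[N-:5]>>COC(=O)[c:3]1[cH:7][n:2](-c2c(F)c(F)c(F)c(F)c2F)[n:5][n:1]1`? Read the labels with me. N2-N5 forms: that is the one new bond you need, and on the left of the arrow N2 and N5 share no bond at all. N2-C7 drops to a single bond, and so does C3-N1. C7-C3 rises to a double bond. You see those three changes when you draw the product with localised double bonds. Does anything break outright? No: no atom leaves, no hydrogen moves, and the product has exactly the atoms of the reactant.

Now, what carries these bonds? C3 bears the ester group, and it is joined to C7 on one side and to the diazo unit on the other. In that unit N1 bears the formal plus charge and N5, at the terminus, the formal minus charge. C7 bears one hydrogen and is doubly bonded to N2, and N2 carries the pentafluorophenyl ring, a six-membered carbon ring with five fluorines on it. Follow the chain from one end: N5, N1, C3, C7, N2. That is five atoms in a row, with N5 and N2 at the two ends. So what happens when the ends meet? The chain closes on itself, and the product has a five-membered ring of three nitrogens, N1, N2 and N5, and two carbons, C3 and C7. The formal charges are gone from the product as drawn, and N5 now stands between N1 and N2. The pentafluorophenyl ring stays on N2, now a ring atom, the ester group stays on C3, and C7 keeps its hydrogen.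

Energies are electronic, at B3LYP-D3(BJ)/def2-SVP; the barrier is counted from the minimum at the reactant end of the path; each number in a solvent rests on single points at the gas-phase geometries and is set against the gas phase; 0.5 kcal/mol or less counts as about the same. For the join of N5 to N2, the calculation finds a barrier of 7.7 kcal/mol in the gas phase. The conductor-like model raises the barrier by 0.4 kcal/mol in acetonitrile and raises it by 0.2 kcal/mol in toluene: both count as about the same as in the gas phase. The ester group stays on C3 and the pentafluorophenyl ring on N2 from one end of the step to the other. SMD lowers the barrier by 0.5 kcal/mol in acetonitrile and lowers it by 0.6 kcal/mol in toluene: the first counts as about the same as in the gas phase. Between the conductor-like model and SMD the barrier differs most for acetonitrile: by 0.9 kcal/mol, SMD's being the lower. The charges are IAO charges. The labelled atoms are N1 and N5 of the diazo unit, C3 with the ester group, C7 with its hydrogen, and N2 with the pentafluorophenyl ring, and the bonds that change at them are N2-N5, C7-C3, N2-C7, C3-N1 and N1-N5. At the transition state the labelled atoms bear 0.29 e less charge, signs aside, than at the reactant end of the path. Take 100 steps computed alike whose labelled atoms bear over 0.10 e less charge, signs aside, at the transition state: acetonitrile in the conductor-like model lowers the barrier in 31 of them, leaves it about the same in 35 and raises it in 34; this step is among the 35 with about the same barrier; in SMD acetonitrile leaves this step's barrier about the same.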